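`CC[C@@H:2]1[O:4]CC[CH2:3]1`

The bonds to be made and broken lie among C2, C3 and H2, in the step `CC[C@@H:2]1[O:4]CC[CH2:3]1>>CC[C-:2]=[O+:4]CC[CH3:3]`. The steps of its class are taken from two public data sets and computed anew: those in which the same pattern of bonds between the same elements forms, breaks and changes in order.

What is the reactant? It is a tetrahydrofuran ring with an ethyl group: a saturated five-membered ring of four carbons and one oxygen. The named atoms are C2, C3, O4 and H2. C2 stands in the ring between O4 and C3, and it also carries the ethyl group and H2. Those four different partners make C2 a stereocentre. C3 is a methylene carbon, with two hydrogens of its own and a bond to a further ring methylene. O4 has two ring bonds, one to C2 and one to a methylene carbon. No atom carries a formal charge.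

Which bonds change? C2-H2 breaks and C3-H2 forms, so H2 ends on C3. C2-C3 breaks as well, so the ring opens. C2-O4 rises to a double bond. The ethyl group keeps its place on C2, and O4 keeps its bond to the methylene carbon on its other side. One molecule goes in and one comes out, with the same atoms and no net charge.

What is new in the product? It is an open chain. C3 is now the methyl end of a propyl chain on O4. C2 bears a formal negative charge and has lost its stereocentre, and O4 bears a formal positive charge.

What shape do the reacting atoms take at the saddle point? Three of the four named atoms form a ring there, and a bond that changes lies outside it.

On geometries from B3LYP-D3(BJ)/def2-SVP throughout: electronic energies in the gas phase, with barriers from the minimum at the reactant end of the path.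

This step's barrier reads 86.1 kcal/mol at B3LYP/def2-SVP and 85.3 kcal/mol at B3LYP-D3(BJ)/def2-SVP, a move by -0.8 kcal/mol. For that change the class's median is -0.3 kcal/mol over 223 steps computed alike; eight of ten lie between -0.6 kcal/mol and +0.2 kcal/mol; this step lies under the lower end of that span. A small median move, -0.3 kcal/mol: what counts on a next step of this class computed alike is the allowance, 0.5 kcal/mol around the barrier at B3LYP/def2-SVP with the median added: it held in eight of ten or more of these steps. For this step the sum is 85.8 kcal/mol and the barrier at B3LYP-D3(BJ)/def2-SVP 85.3 kcal/mol: 0.5 kcal/mol apart, within the allowance; the allowance is the longer of the span's two sides, so a step beyond the span's nearer end can still lie within the allowance; taken as it is, the barrier at B3LYP/def2-SVP misses that at B3LYP-D3(BJ)/def2-SVP by 0.8 kcal/mol; this step is one of the 223 steps counted.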